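Notes to self, one change only. Look at the drawing first: `CC(=O)/[CH:4]=[N+:5](/C)[O-:1].CC[C:6](C)=[CH2:7]>>CC[C@@:6]1(C)[O:1][N:5](C)[C@@H:4](C(C)=O)[CH2:7]1`. That is the acetyl member, with the dipole `CC(=O)/[CH:4]=[N+:5](/C)[O-:1]` and the alkene `CC[C:6](C)=[CH2:7]`. The ethyl member keeps that alkene and has `CC/[CH:4]=[N+:5](/C)[O-:1]` as its dipole. The group that varies stands on C4, and C4 is itself a reacting atom: it gains a bond. N5 carries a methyl group and O1. C6 carries a methyl and an ethyl group, and C7 is the bare methylene end. C4-C7 forms and O1-C6 forms, closing a ring of five atoms. C4-N5 drops to a single bond, and C7-C6 drops to a single bond too.

The forecaster reasoned that a weak donor like ethyl would leave the dipole an ordinary partner for an alkyl-substituted alkene. It reasoned that the conjugated acetyl group would pull electron density out of the dipole and lower its accepting orbital. That pairing should strengthen the forming interactions. The forecaster expected the acetyl member to have the lower barrier, and it guessed a size for the gap.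

Here the level is ωB97M-V/def2-TZVP//B3LYP-D3(BJ)/def2-SVP in the gas phase, energies are told in electronic energy and a barrier is measured from the separated molecules, save where something else is named. On the order of the two members, the blind forecast that the acetyl member would have the lower barrier holds: the barrier in electronic energy above the separated molecules at ωB97M-V/def2-TZVP//B3LYP-D3(BJ)/def2-SVP in the gas phase for the ethyl member, 15.5 kcal/mol, is higher than that for the acetyl member, 14.0 kcal/mol. The blind forecast of 3.0 kcal/mol for the gap by which the acetyl member would lie below the other, both barriers taken in electronic energy above the separated molecules at ωB97M-V/def2-TZVP//B3LYP-D3(BJ)/def2-SVP in the gas phase, came out 1.5 kcal/mol too large, which counts as a hit. Put as a plain difference between the members, the barrier in electronic energy above the separated molecules at ωB97M-V/def2-TZVP//B3LYP-D3(BJ)/def2-SVP in the gas phase of the ethyl member lies 1.5 kcal/mol above that of the acetyl member.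

Now the two transition states. Bond orders are Wiberg bond orders in the IAO basis and charges are IAO charges, at B3LYP-D3(BJ)/def2-SVP. The acetyl member's is endo and s-trans, and the ethyl member's is endo. Start at the atom that carries the change. The charge on C4 at the transition state of the ethyl member, -0.02 e, is more positive than that at the transition state of the acetyl member, -0.09 e. Next to ask about: C4-C7, then O1-C6, then the other reacting atoms. On these, the two members are about the same in the share of its change in bond order that C4-C7 has made, the share of its change in bond order that O1-C6 has made, the charge on O1, the charge on C7 and the charge on C6, all at the transition state. As for the position on the path, the transition state is early in both members. At the product end of the step, the reaction energy in electronic energy between the separate, relaxed molecules of the two sides at ωB97M-V/def2-TZVP//B3LYP-D3(BJ)/def2-SVP in the gas phase for the acetyl member, -35.3 kcal/mol, is lower than that for the ethyl member, -32.9 kcal/mol. Last comes a second pair of barriers: the barrier in electronic energy above the separated molecules at B3LYP-D3(BJ)/def2-SVP in the gas phase for the acetyl member, 9.5 kcal/mol, and that for the ethyl member, 9.8 kcal/mol, are about the same.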